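Student: In what order do the bonds change when `C=C(C=O)C/C=C\O` closes to `C=C1CC1C(O)C=O`, and how high is the climb?

Let us begin with what the drawing shows. With labels the step is `C=[C:5](C/[CH:7]=[CH:8]\O)[CH:1]=O>>C=[C:5]1C[CH:7]1[CH:8](O)[CH:1]=O`. C5 carries a terminal methylene group, the formyl carbon C1, and a methylene link that leads on to C7. C7 and C8 share a double bond, and C8 bears the hydroxyl group. In the product C5, the methylene link and C7 make a ring of three carbons, and C8 holds the hydroxyl group and the formyl group side by side. Reading one drawing against the other: C5-C7 forms, C1-C8 forms, C5-C1 breaks, and C8-C7 drops to a single bond. The terminal methylene group and the carbonyl group are drawn alike on both sides. At the saddle point the reacting atoms C1, C5, C7 and C8 form a ring of four atoms.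

Someone who saw only these structures made a forecast. The forecaster reasoned that the enol double bond would supply the electrons and that the formyl carbon would take them up. It reasoned that C8 should therefore reach C1 as an opening event. Closure of the small ring was expected to come afterwards, so the forecaster pictured a path in two stages over one saddle. The forecaster thought that cutting a carbon-carbon bond and building a small ring should make the barrier exceed typical pericyclic values. The transition state was expected to lie about midway.

Now we walk along the path. Two conventions are needed. On energies, barriers are counted from the minimum at the reactant end of the path; unless something else is named they are given in electronic energy, in the gas phase, at B3LYP-D3(BJ)/def2-SVP. On bonding, by bond order is meant the Wiberg bond order in the IAO basis, by charge the IAO charge.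

Look at the start of the stretch, and there at the two contacts that are to become bonds and at the bond that holds the formyl group. In the calculation, at 1% of the stretch of the path in which the bonds change the electronic energy at B3LYP-D3(BJ)/def2-SVP in the gas phase is 29.2 kcal/mol above the minimum at the reactant end of the path, with C5-C7 at 2.17 Å (bond order 0.05), C1-C8 at 2.36 Å (0.06), C5-C1 at 1.52 Å (0.97).

Next, go to the top of the profile and look at the same three bonds again. There, at 56% of that stretch the energy is 79.1 kcal/mol, with C5-C7 at 1.77 Å (bond order 0.45), C1-C8 at 1.64 Å (0.75), C5-C1 at 1.71 Å (0.67). Compare the two sets of lengths and bond orders yourself, bond by bond.

Where does this top lie within the stretch? The transition state comes at 56% of the stretch of the path in which the bonds change. On its position: the blind forecast that the transition state would be central holds: judged by how far the bond changes have come, the transition state is central.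

Which of the two new bonds changes first? C1-C8 reaches half of its change at 41% of the stretch of the path in which the bonds change, and C5-C7 reaches half of its change at 59% of that stretch. The blind forecast that C1-C8 would change before C5-C7 along the path holds: along the path C1-C8 changes before C5-C7. For the bond to the formyl group, along the path C1-C8 changes before C5-C1.

What about the number of stages? As to the shape of the path, the blind forecast that the path would run in two stages does not hold: the path has a single stage.

That leaves the height. The path's own level yields a barrier in electronic energy above the minimum at the reactant end of the path at B3LYP-D3(BJ)/def2-SVP in the gas phase that comes to 79.1 kcal/mol. A single-point energy on the same geometries gives a barrier in electronic energy above the minimum at the reactant end of the path at ωB97M-V/def2-TZVP//B3LYP-D3(BJ)/def2-SVP in the gas phase that comes to 78.8 kcal/mol. Concerning the height, the blind forecast of 38.0 kcal/mol for the barrier in electronic energy above the minimum at the reactant end of the path at B3LYP-D3(BJ)/def2-SVP in the gas phase came out 41.1 kcal/mol too low.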